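`NCC(N)(O)[CH:9]=[C:1]=O.[CH4:6]`

The bonds to be made and broken, C9-H6, C6-C1 and C6-H6, all belong to one drawn reaction: `NCC(N)(O)[CH:9]=[C:1]=O.[CH4:6]>>NCC(N)(O)[CH2:9][C:1](=O)[CH3:6]`. In this step, as in every member of its class, a carbon-carbon bond forms, a carbon-hydrogen bond forms, a carbon-hydrogen bond breaks and a carbon-carbon double bond becomes a single bond; the members are steps that start from two molecules, all from a public data set and recomputed here. Of a structure only the changing bonds, and which of them have an atom in common, decide on membership; 10 non-hydrogen atoms is the largest member's size.

What are the two molecules? One is a ketene: C1 carries an oxygen by a double bond and is doubly bonded to C9. C9 bears one hydrogen and a saturated carbon, and that carbon carries an amino group, a hydroxyl group and an aminomethyl group. The other molecule is methane, with C6 as its carbon and H6 as the one of its four hydrogens that takes part.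

What becomes of methane? C6-H6 breaks. H6 passes to C9, where C9-H6 forms, and C6 attaches to C1, where C6-C1 forms.

What becomes of the ketene? C9-C1 drops to a single bond.

Which atoms make up the saddle point's ring? C1, C6, H6 and C9 are the reacting atoms, and at the saddle point they form a ring of four atoms.

What is new in the product? C1 is now a ketone carbon bearing a methyl group, and C9 is a methylene group.

Geometries from B3LYP-D3(BJ)/def2-SVP; on them electronic energies in the gas phase, barriers from the separated molecules.

At B3LYP/def2-SVP this step's barrier is 73.7 kcal/mol, at B3LYP-D3(BJ)/def2-SVP 69.3 kcal/mol: a move by -4.4 kcal/mol. In its class, 86 steps computed alike, the same change comes to -5.7 kcal/mol in the median and to between -7.4 kcal/mol and -4.2 kcal/mol in eight of ten: this step lies inside that span. The barrier at B3LYP-D3(BJ)/def2-SVP of a next step computed alike is estimated by its barrier at B3LYP/def2-SVP with the class's median added, give or take 1.7 kcal/mol: eight of ten or more of the counted steps lay inside. Taken as it is, this step's barrier at B3LYP/def2-SVP misses the one at B3LYP-D3(BJ)/def2-SVP by 4.4 kcal/mol; with the median added it reads 68.0 kcal/mol and misses by 1.3 kcal/mol: within the allowance. This step is itself among the 86 steps counted.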